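Drawn on the page, this pair already tells me where to look. In `Cl[C:4]#[N+:8][N-:9]c1ccccc1` a chlorine sits on C4 and a phenyl ring sits on N9, with N8 between them carrying no group of its own. The formal charges stand on N8 and N9, and C4 is joined to N8 by a triple bond. In `N#CC[CH:6]=[CH2:2]` the reacting carbons are C2, a bare methylene end, and C6, which carries the side chain. That side chain is a cyanomethyl group, with the cyano group one carbon away from C6. The two ends of each partner are plainly different: chlorine against phenyl on one, a side chain against none on the other.

Two bonds form, and they can form in two ways. The path named substituted carbon at carbon forms C4-C6 and N9-C2, as in `Cl[C:4]#[N+:8][N-:9]c1ccccc1.N#CC[CH:6]=[CH2:2]>>N#CC[C@H:6]1[C:4](Cl)=[N:8][N:9](c2ccccc2)[CH2:2]1`. The path named substituted carbon at nitrogen forms C4-C2 and N9-C6, as in `Cl[C:4]#[N+:8][N-:9]c1ccccc1.N#CC[CH:6]=[CH2:2]>>N#CC[C@H:6]1[N:9](c2ccccc2)[N:8]=[C:4](Cl)[CH2:2]1`. On either path the alkene bond C6-C2 drops to a single bond, the triple bond C4-N8 drops to a double bond, and the drawn product carries no formal charges. Each product is a five-membered ring holding both nitrogens. In `N#CC[C@@H]1CN(c2ccccc2)N=C1Cl` the carbon with the side chain stands next to the carbon with the chlorine; in `N#CC[C@@H]1CC(Cl)=NN1c1ccccc1` it stands next to the nitrogen with the phenyl ring. The question for me is how high each path's barrier stands.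

The forecaster reasoned from the structures alone. It reasoned that the chlorine would make C4 the more electrophilic end of its partner. The forecaster expected that the alkene's filled pi orbital would have its larger coefficient on C2. The empty orbital of the other partner should have its larger coefficient on C4. Matching those two ends should join C4 with C2 and N9 with C6. The forecaster argued that the cyanomethyl group would then meet the nitrogen end, away from the forming bond that it pictured as the most advanced. The forecaster expected that the substituted carbon at nitrogen path would have the lower barrier. It also guessed a size for the gap between the two paths.

Unless the sentence names something else, read every energy as electronic energy at ωB97M-V/def2-TZVP on geometries from B3LYP-D3(BJ)/def2-SVP in the gas phase and every barrier as measured from the separated molecules. The blind forecast that the substituted carbon at nitrogen path would have the lower barrier holds: the barrier in electronic energy above the separated molecules at ωB97M-V/def2-TZVP//B3LYP-D3(BJ)/def2-SVP in the gas phase on the substituted carbon at nitrogen path, 0.8 kcal/mol, is lower than that on the substituted carbon at carbon path, 2.3 kcal/mol. On the size of the gap, the blind forecast of 3.0 kcal/mol for the gap by which the substituted carbon at nitrogen path would lie below the other, both barriers taken in electronic energy above the separated molecules at ωB97M-V/def2-TZVP//B3LYP-D3(BJ)/def2-SVP in the gas phase, came out 1.5 kcal/mol too large, which counts as a hit.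

With both barriers stated, I want to see the two bonds being made on each path. Here the optimised structure has lengths of 2.37 Å for C4-C6 and 2.49 Å for N9-C2 at the transition state of the substituted carbon at carbon path. Its rival has lengths of 2.35 Å for C4-C2 and 2.62 Å for N9-C6 at the transition state of the substituted carbon at nitrogen path. Each of those four figures belongs to a bond that is drawn in the products and absent from the partners.

Putting the two paths side by side, the barrier in electronic energy above the separated molecules at ωB97M-V/def2-TZVP//B3LYP-D3(BJ)/def2-SVP in the gas phase of the substituted carbon at nitrogen path lies 1.5 kcal/mol below that of the substituted carbon at carbon path. The substituted carbon at nitrogen path is favoured over the substituted carbon at carbon path, of the paths computed.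

What sets the two transition states apart? I take that one question at a time. By bond order is meant the Wiberg bond order in the IAO basis, at B3LYP-D3(BJ)/def2-SVP. First, how far have the forming bonds come? The mean share of their change in bond order that the two forming bonds have made at the transition state of the substituted carbon at carbon path, 19%, and that at the transition state of the substituted carbon at nitrogen path, 18%, are about the same. Then, where does each transition state sit on its path? The transition state is early in both paths. Next comes the balance between the two forming bonds of each path. The synchronicity at the transition state of the substituted carbon at carbon path, 0.91, is larger than that at the transition state of the substituted carbon at nitrogen path, 0.81.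

The finished rings are a separate question from the barriers, and they come with their own energies. The reaction energy in electronic energy between the separate, relaxed molecules of the two sides at ωB97M-V/def2-TZVP//B3LYP-D3(BJ)/def2-SVP in the gas phase on the substituted carbon at nitrogen path, -77.4 kcal/mol, is lower than that on the substituted carbon at carbon path, -75.9 kcal/mol. The method that supplied the geometries has its own barriers as well. The barrier in electronic energy above the separated molecules at B3LYP-D3(BJ)/def2-SVP in the gas phase on the substituted carbon at carbon path, -2.2 kcal/mol, is higher than that on the substituted carbon at nitrogen path, -3.8 kcal/mol.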